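How high is the barrier of the step `COC(=O)C[C:1](/[CH:5]=[N:6]/C)=[N+:2]=[N-:8]>>COC(=O)C[c:1]1[cH:5][n:6](C)[n:8][n:2]1`, and what does its transition state look like?

The forecaster thought that the lone pair on the imine nitrogen N6 would swing onto the terminal diazo nitrogen N8. As drawn, from left to right, this step is a ring closure of an alpha-diazoimine to a 1,2,3-triazole.

Take the atoms as labelled. C1 carries three things: the methylene group that leads to the methyl ester, the diazo nitrogen N2, and C5. The diazo unit runs from N2 to the terminal nitrogen N8. C5 bears one hydrogen and is joined to the imine nitrogen N6. N6 carries a methyl group. The open chain thus has N6 at one end and N8 at the other, and the one bond that forms, N6-N8, joins them. No bond breaks in the drawing. N6-C5 drops to a single bond. C5-C1 rises to a double bond, and C1-N2 drops to a single bond. The product `COC(=O)Cc1cn(C)nn1` holds a five-membered ring of three nitrogens and two carbons. The side chain with the ester group stays on its carbon.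

From these structures the forecaster reasoned that N8 would be electron poor and ready to accept a nucleophile. The forecaster assumed that the lone pair of N6 would lie in the plane of the ring once the imine had rotated into the right conformation. It pictured a planar approach of the two atoms. The forecaster argued that the ester side chain and the methyl group would act as spectators. It reasoned that the energy cost would be mostly that rotation plus a small pi reorganization. The forecaster judged that an aromatizing closure would run strongly downhill. From so downhill a closure it expected an early transition state. The forecaster concluded that N6 and N8 would still stand well beyond a single-bond distance at the saddle point. The chain bonds were expected to stay close to their reactant values. The forecaster inferred a barrier from that cost and a distance from that early position.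

The calculation now takes up the distance between N6 and N8, then the charges and bond orders at the saddle point, then the energy.

The optimised structures give N6-N8 measuring 1.34 Å at the product end of the path and N6-N8 measuring 2.32 Å at the transition state. The forecast of 2.05 Å for N6-N8 is 0.27 Å shorter than the calculated value.

Next come the electrons. The charges are IAO charges and the bond orders are of Wiberg's kind, in the IAO basis, at B3LYP-D3(BJ)/def2-SVP. The imine nitrogen carries -0.30 e on N6 at the reactant end of the path and -0.27 e on N6 at the transition state. The terminal nitrogen of the diazo unit carries -0.09 e on N8 at the reactant end of the path and -0.06 e on N8 at the transition state.

How far have the bonds moved at the saddle point? Along the chain the calculation shows C5-C1 with a bond order of 1.16, N6-C5 with a bond order of 1.75 and N2-N8 with a bond order of 2.21. The new ring bond appears as N6-N8 with a bond order of 0.29. N6-N8 stands at 19% of its change in bond order. The blind forecast that the transition state would be early holds: the saddle point is early.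

Now the energy of the step. What follows is electronic energy at ωB97M-V/def2-TZVP on geometries from B3LYP-D3(BJ)/def2-SVP in the gas phase wherever nothing else is named, with each barrier counted from the minimum at the reactant end of the path. For the step as a whole the calculation finds a -30.9 kcal/mol reaction energy in electronic energy between the minima at the two ends of the path at ωB97M-V/def2-TZVP//B3LYP-D3(BJ)/def2-SVP in the gas phase.

A continuum around the molecule is the next thing to try. Going from the gas phase to a conductor-like polarizable continuum model of acetonitrile at B3LYP-D3(BJ)/def2-SVP, in electronic energy, moves the barrier, counted from the reactant at its lowest located minimum, by 0.7 kcal/mol, which counts as about the same. With the second continuum model, going from the gas phase to the SMD (solvation model based on density) continuum model of acetonitrile at B3LYP-D3(BJ)/def2-SVP, in electronic energy, moves the barrier, counted from the reactant at its lowest located minimum, by 0.1 kcal/mol, which counts as about the same.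

The barrier itself remains. With the saddle point and the minima on both sides kept as optimised at B3LYP-D3(BJ)/def2-SVP, the barrier in electronic energy above the minimum at the reactant end of the path in the gas phase comes to 6.7 kcal/mol at B3LYP-D3(BJ)/def2-SVP, 10.2 kcal/mol at M06-2X/6-311+G(d,p), 7.9 kcal/mol at ωB97X-D/def2-SVP, 9.3 kcal/mol at ωB97X-D/def2-TZVP and 8.6 kcal/mol at ωB97M-V/def2-TZVP. The blind forecast of 11.0 kcal/mol for the barrier in electronic energy above the minimum at the reactant end of the path at ωB97M-V/def2-TZVP//B3LYP-D3(BJ)/def2-SVP in the gas phase lies 2.4 kcal/mol over the calculated value.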